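`[CH:1]#[N+:5][O-:9].Cc1cccc(/[CH:6]=[N:8]/C)c1>>Cc1cccc([C@@H:6]2[O:9][N:5]=[CH:1][N:8]2C)c1`

`Br[C:1]#[N+:5][O-:9].Cc1cccc(/[CH:6]=[N:8]/C)c1>>Cc1cccc([C@@H:6]2[O:9][N:5]=[C:1](Br)[N:8]2C)c1`

Each of the two reactions drawn here, read from left to right, is a 1,3-dipolar cycloaddition of a nitrile oxide to an imine.

Same in the hydrogen member and the bromo member: the imine partner. It has a double bond between C6 and N8, a methyl group on N8, and on C6 one hydrogen plus a benzene ring that carries its own methyl group meta to C6. The other partner in each member is a nitrile oxide, a three-atom chain of C1, N5 and O9, with C1-N5 drawn as a triple bond, a formal plus on N5 and a formal minus on O9.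

The bond changes are the same in both members. Two bonds form: C1-N8 and O9-C6. C1-N5 drops to a double bond, and N8-C6 drops to a single bond. No bond is drawn as breaking outright.

The one changed group sits on C1: a hydrogen in the hydrogen member, a bromine in the bromo member. C1 is itself a reacting atom, the one that takes on the new bond to N8, and the group stays attached to it throughout.

Each product is an uncharged five-membered ring running C6, O9, N5, C1, N8 and back to C6. The aryl ring stays on C6 and the methyl group on N8.

Electronic energy and the level B3LYP-D3(BJ)/def2-SVP apply to every barrier here; gaps of 1.0 kcal/mol or less are left uncalled; the geometries come from the gas phase for both media; either member's barrier starts from the separated molecules.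

The barriers in the gas phase are 8.6 kcal/mol for the hydrogen member and 3.6 kcal/mol for the bromo member: the two lie 5.0 kcal/mol apart, and the bromo member has the lower barrier.

For the hydrogen member the barrier in a conductor-like polarizable continuum model of toluene is 9.2 kcal/mol, for the bromo member it is 4.3 kcal/mol; between the two lies a gap of 4.9 kcal/mol, the bromo member being the lower.

Going from the gas phase to the conductor-like model of toluene, the barrier of the hydrogen member moves by +0.6 kcal/mol, that of the bromo member by +0.7 kcal/mol; taken as the bromo member's barrier less the hydrogen member's, the gap is -5.0 kcal/mol in the gas phase and -4.9 kcal/mol in the conductor-like model of toluene, a move of 0.1 kcal/mol.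

With 69 pairs of 60 reactions of this class counted, a single barrier moves by a median of 1.3 kcal/mol, the gap of a pair by a median of 0.2 kcal/mol, signs left aside; eight of ten gaps stay within 0.9 kcal/mol; the order that is called in the gas phase, in 58 pairs, stands in the conductor-like model of toluene in 54, is turned round in none and is too close to call in 4; the count takes in this pair too.

When a further pair of the class is taken up, carry the gap over from the gas phase to the conductor-like model of toluene unchanged and allow 0.9 kcal/mol, which covers eight cases of ten; against a gap's 0.2 kcal/mol, a barrier's own median move is 1.3 kcal/mol: twice as much or more; these numbers leave aside how near the continuum model comes to the truth.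

Here the gap moves by 0.1 kcal/mol, which is within the allowance of 0.9 kcal/mol; the bromo member has the lower barrier in the gas phase and in the conductor-like model of toluene alike: the order holds.

How often such an estimate holds was counted on some computed cases of the class; for further cases it may hold less often.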